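Start with the groups on and next to the reacting atoms, straight off the drawing: `c1cc(C[CH:5]=[O+:4][BH3-:9])co1>>c1cc(C[CH2:5][O:4][BH2:9])co1`. C5 carries one hydrogen and one methylene group, and that methylene joins it to a furan ring. O4 carries nothing beyond its bonds to C5 and B9. B9 carries three hydrogens, H9 among them, and O4, with no carbon group on it at all. Formal charges in the reactant: plus on O4, minus on B9. The step drawn here, read from left to right, is a hydride shift from boron to carbon in the Lewis adduct of a borane and a carbonyl compound.

Now the account, atom by atom. The plain reactant is `[BH3-:9][O+:4]=[CH:5]Cc1ccoc1`, and the plain product is `[BH2:9][O:4][CH2:5]Cc1ccoc1`. C5 bears a hydrogen and a carbon group, and its double bond goes to O4: the carbonyl compound here is an aldehyde, with the boron group held on its oxygen. The furan ring has five atoms, four carbons and one oxygen. The methylene sits on a ring carbon that has no bond to the ring oxygen, and the other three ring carbons bear hydrogen and nothing else. So the ring stands one methylene away from the carbonyl carbon, with no ring atom bonded directly to it.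

In the reactant the four reacting atoms are connected in the order C5, O4, B9, H9. H9 goes from one end of that chain to the other: H9-C5 forms and B9-H9 breaks. One bond forms and one breaks. C5-O4 drops to a single bond. B9-O4 is drawn as a single bond on both sides. In the product C5 carries two hydrogens, the former H9 and the one it had, so C5 has become a second methylene, next to the one that leads to the ring. O4 has two single bonds, one to C5 and one to B9, and no formal charge. B9 keeps two hydrogens and O4, and has no formal charge either. The product is an alkoxyborane: boron with two hydrogens, on an oxygen that carries a two-carbon chain ending in the furan ring.

How far a bond has come means the share that it has made of its change in Wiberg bond order between the path's two ends; energies are electronic, at B3LYP-D3(BJ)/def2-SVP, in the gas phase, counted from the minimum at the reactant end of the path. 15.4 kcal/mol up to the saddle point, -38.5 kcal/mol from end to end of the path. At the saddle point H9-C5 measures 2.11 Å (bond order 0.05) and B9-H9 measures 1.24 Å (bond order 0.89). There the two forming and breaking bonds have come 5% of their way on the mean; in its class, 180 steps computed alike, the median is 11% and eight of ten lie between 4% and 14%: this step lies at the lower edge of that span, within a point of its end. Of these steps the half with a reaction energy of -37.6 kcal/mol or under has its saddle points at a median of 12%, the other half at 9%: 3 points apart, the more downhill half the further along, but step by step the tie is weak (a correlation of -0.23 between reaction energy and progress; short of -0.50): in this class the two halves do not part clearly; this step is of the more downhill half. Three classes computed alike, in the order of their median reaction energies, each with that median and with the median of how far the bonds have come at its saddle points: this step's own class, 180 steps: -37.6 kcal/mol, 11%; 170 steps of the kind a loss of carbon dioxide from a beta-lactone ([2+2] cycloreversion to an alkene): -14.9 kcal/mol, 59%; 85 steps of the kind a retro-hetero-Diels-Alder loss of sulfur dioxide from a sultine to a diene: +7.3 kcal/mol, 55%. In this step's class the bonds have come within 7 points of the class's median in eight of ten or more of the steps: so much to allow for on a next step of the class.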